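For the addition `C/[CH:2]=[CH:4]\N.N[CH:1]=O>>C[CH2:2][CH:4](N)[C:1](N)=O`, how high is the barrier, and what is the reaction energy? The answer is wanted in the following convention. The RGD1 data set gives the saddle point and the energies: electronic energies at B3LYP-D3/TZVP in the gas phase, each side as the set optimised it, each molecule on its own. Ours, on the set's geometries, are the bond orders (Wiberg, IAO basis) and the IAO charges, at B3LYP-D3(BJ)/def2-SVP. The set assigned the saddle point to this reaction with a trained classifier, and it reports no path followed from it at a DFT level.

Read the structures side by side. In the reactants, H1 sits on the formyl carbon C1 of the amide `N[CH:1]=O`, and C2 and C4 are the two carbons of the double bond in `C/[CH:2]=[CH:4]\N`, with the amino group on C4 and the methyl group on C2. In the product `C[CH2:2][CH:4](N)[C:1](N)=O`, C4 carries the amide carbon C1 and C2 carries the former H1. So C4-C1 forms, C2-H1 forms, C1-H1 breaks, and C4-C2 drops to a single bond. The four reacting atoms C1, H1, C2 and C4 make a ring of four atoms at the transition state.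

How do the three forming and breaking bonds stand in that ring? The optimised saddle point has 1.61 Å for C2-H1 and 1.73 Å for C4-C1 and 1.23 Å for C1-H1 at the transition state. How far has each new bond changed? By bond order, C4-C1 has made 72% of its change in bond order, and C2-H1 has made 27% of its change in bond order. For the breaking bond, C1-H1 has made 33% of its change in bond order. Where does the saddle point lie between the two sides? On this question the three forming and breaking bonds have made 44% of their change in bond order on average, and the saddle point is central.

How high is the climb? The calculation finds a barrier above the separate reactants that comes to 74.3 kcal/mol. What does the addition give back? Reactants and product differ by a reaction energy of -23.5 kcal/mol. The way back has a reverse barrier above the product that comes to 97.8 kcal/mol.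

In short: a barrier of 74.3 kcal/mol above the separate reactants at B3LYP-D3/TZVP; a reaction energy of -23.5 kcal/mol at B3LYP-D3/TZVP.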